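In `[BH3-:8][NH3+:7].C/[CH:3]=[N:4]/c1ccc(F)cc1>>[BH2:8][NH2:7].C[CH2:3][NH:4]c1ccc(F)cc1` the bonds to be made are H7-N4 and H8-C3, and the bonds to be broken are H7-N7 and B8-H8. As drawn, from left to right, this step is a transfer of two hydrogens from an amine borane to an imine. In the amine borane `[BH3-:8][NH3+:7]`, B8 is bonded to N7; B8 bears three hydrogens and a formal negative charge, and N7 bears three hydrogens and a formal positive charge. H8 is one of the hydrogens on B8, and H7 is one of those on N7. The imine `C/[CH:3]=[N:4]/c1ccc(F)cc1` has a double bond between C3 and N4. The carbon C3 bears a methyl group and one hydrogen, and the nitrogen N4 bears a benzene ring with a fluorine para to that nitrogen. H8 ends on the imine carbon and H7 on the imine nitrogen, and C3-N4 drops to a single bond. In `C[CH2:3][NH:4]c1ccc(F)cc1`, C3 now bears two hydrogens and N4 bears one. In `[BH2:8][NH2:7]`, B8 and N7 bear two hydrogens each, and neither carries a formal charge. The geometries come from B3LYP-D3(BJ)/def2-SVP; the barriers, electronic energies in the gas phase, count from the separated molecules. At B3LYP/def2-SVP this step's barrier is 9.9 kcal/mol, at B3LYP-D3(BJ)/def2-SVP 2.9 kcal/mol: a move by -7.0 kcal/mol. Over 73 steps of the class, computed alike, that change has a median of -7.4 kcal/mol; its middle eight tenths run from -8.2 kcal/mol to -6.1 kcal/mol: this step lies inside that span. For a next step computed alike expect the barrier at B3LYP-D3(BJ)/def2-SVP within 1.3 kcal/mol of its barrier at B3LYP/def2-SVP plus the class's median: of the steps counted, eight of ten or more bear that out. This step's own barriers, 9.9 kcal/mol at B3LYP/def2-SVP and 2.9 kcal/mol at B3LYP-D3(BJ)/def2-SVP, differ by 7.0 kcal/mol; adding the median gives 2.5 kcal/mol and leaves 0.4 kcal/mol: within the allowance. This step belongs to the 73 steps counted. With the geometries unchanged, a better level, ωB97M-V/def2-TZVP, gives this step a barrier of 10.2 kcal/mol.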